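`C[N+:8](C)([C@H:1](c1cc(F)cc(F)c1)[CH:7]=[CH2:9])[O-:4]>>C[N:8](C)[O:4][CH2:9]/[CH:7]=[CH:1]/c1cc(F)cc(F)c1`

`CC[C@H:1]([CH:7]=[CH2:9])[N+:8](C)(C)[O-:4]>>CC/[CH:1]=[CH:7]/[CH2:9][O:4][N:8](C)C`

Read from left to right, both reactions drawn here are of one class: each is a [2,3]-Meisenheimer rearrangement of an allylic amine oxide.

The single change between the two structures is the group on C1: the 3,5-difluorophenyl member carries a 3,5-difluorophenyl ring there, the ethyl member an ethyl group. The rest of the two reactants is drawn alike. Each is an amine oxide whose nitrogen N8 holds two methyl groups, the oxygen O4 and the carbon C1. N8 bears the formal positive charge and O4 the formal negative one. C1 is a stereocentre with a hydrogen, the varied group, N8 and a vinyl unit made of C7 and the terminal methylene C9.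

The bond changes are the same in both reactions. C9-O4 forms and C1-N8 breaks. C7-C1 rises to a double bond, and C9-C7 drops to a single bond.

The varied group sits directly on a reacting atom: C1 is the carbon whose bond to N8 breaks, and it becomes one end of the new double bond. In the 3,5-difluorophenyl member, one ring carbon is bonded to C1, and the two fluorine atoms stand meta to that ring carbon. In the ethyl member, the methylene of the ethyl group is bonded to C1.

Each product is a neutral open chain. N8, with its two methyl groups, is bonded to O4, O4 to C9, C9 to C7, and C7 doubly to C1, with C9 and the varied group drawn trans across that double bond.

The two barriers have the same kind of zero: the reactant at its lowest located minimum; which barrier is the lower is said only for gaps over 1.0 kcal/mol; every barrier below is an electronic energy at B3LYP-D3(BJ)/def2-SVP; the geometries come from the gas phase for both media.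

For the 3,5-difluorophenyl member the barrier in the gas phase is 6.1 kcal/mol, for the ethyl member it is 10.6 kcal/mol, a gap of 4.5 kcal/mol with the 3,5-difluorophenyl member as the lower.

In a conductor-like polarizable continuum model of acetonitrile the barrier is 8.1 kcal/mol for the 3,5-difluorophenyl member and 14.8 kcal/mol for the ethyl member: the two lie 6.7 kcal/mol apart, and the 3,5-difluorophenyl member has the lower barrier.

The 3,5-difluorophenyl member's barrier moves by +2.0 kcal/mol from the gas phase to the conductor-like model of acetonitrile, the ethyl member's by +4.2 kcal/mol; with its sign, as the ethyl member's barrier less the 3,5-difluorophenyl member's, the gap reads +4.5 kcal/mol and then +6.7 kcal/mol: a move of 2.2 kcal/mol.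

Over 196 counted pairs, made of 103 reactions of this class, the sizes of the moves have these medians: 4.2 kcal/mol for a barrier, 0.8 kcal/mol for a gap; for eight of ten gaps the move is 1.4 kcal/mol or less; of the 110 pairs whose gap is called in the gas phase, the order in the conductor-like model of acetonitrile is the same in 99, the reverse in none and too close to call in 11; the class's count takes in this pair too.

Should a further pair of this class come up, what the gap is in the gas phase serves as the estimate in the conductor-like model of acetonitrile, and eight of ten stay within 1.4 kcal/mol of that; the barriers themselves move at least twice as far: 4.2 kcal/mol in the median against 0.8 kcal/mol; none of these numbers says how accurate the continuum model is.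

Here the gap moves by 2.2 kcal/mol, which is beyond the allowance of 1.4 kcal/mol; the 3,5-difluorophenyl member has the lower barrier in the gas phase and in the conductor-like model of acetonitrile alike: the order holds.

How often such an estimate holds was counted on some computed cases of the class; for further cases it may hold less often.

Outside that comparison, on the same geometries, the more reliable ωB97M-V/def2-TZVP gives gas-phase barriers of 14.4 kcal/mol for the 3,5-difluorophenyl member and 21.1 kcal/mol for the ethyl member.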